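What sits on the reacting carbons of this ring, and which bonds change in the step?

Take the reaction as drawn: `O=C(C(F)(F)F)[C@H:9]1[CH:1]=[CH:5][CH2:8][CH:3]=[CH:4]1>>O=C(C(F)(F)F)[c:9]1[cH:1][cH:5][cH:8][cH:3][cH:4]1.[H][H]`. As drawn, from left to right, this step is a loss of dihydrogen from a cyclohexa-1,4-diene to an arene.

C9 is a ring carbon that carries H9 and the carbonyl carbon of a ketone, and the trifluoromethyl group stands on that carbonyl carbon. The ring has six members. C9 is joined to C1 and C4, and these two carbons are the ends of the drawn double bonds C1-C5 and C3-C4. The other reacting carbon, C8, is a methylene carbon joined to C5 and C3, and it holds H8 and one further hydrogen. Two ring atoms separate C8 from C9 along either path around the ring.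

The bonds H9-C9 and C8-H8 break, and H9-H8 forms. That new bond gives dihydrogen, the second product. The other product is the phenyl trifluoromethyl ketone. In its ring, C9-C1, C9-C4, C5-C8 and C8-C3 gain double-bond character. C9 ends with no hydrogen, and C8 with one.

Every barrier here is an electronic energy at B3LYP-D3(BJ)/def2-SVP; each barrier stands above the reactant at its lowest located minimum; the geometries are those optimised in the gas phase, and a solvent model enters by single-point energies on them.

For this step the calculation gives a barrier of 44.0 kcal/mol in a conductor-like polarizable continuum model of acetonitrile and of 44.5 kcal/mol in the SMD (solvation model based on density) continuum model of acetonitrile: the change of model shifts the barrier by +0.5 kcal/mol.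

Among the steps counted for the class, 117 in all, the shift of the barrier has +0.3 kcal/mol as its median and +0.2 kcal/mol to +0.3 kcal/mol as the span of eight in ten; this step is one of the counted; it lies above that span.

When a further step of the class is taken up, add 0.3 kcal/mol to its barrier in the conductor-like model of acetonitrile to estimate the one in the SMD model of acetonitrile; that estimate has a margin of 0.1 kcal/mol (so far does the span reach from its median); the margin is on the shift alone, not on how true either model is.

Worked through for this step, 44.0 kcal/mol plus 0.3 kcal/mol equals 44.3 kcal/mol; the calculation in the SMD model of acetonitrile gives 44.5 kcal/mol; the gap, 0.2 kcal/mol, lies outside the margin; the barrier in the conductor-like model of acetonitrile, left as it is, lies 0.5 kcal/mol from the value computed in the SMD model of acetonitrile.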